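`O=C(c1cccc([C:7]#[N+:5][S-:1])c1)C(F)(F)F.Cl[C:2]#[CH:8]`

The question is which bonds change when the nitrile sulfide on this aryl ring meets chloroacetylene, and how high the barrier of the step is.

On the aryl side, C7 carries the benzene ring, and that ring bears a trifluoroacetyl group meta to C7. As drawn, C7 is triple-bonded to N5, and N5 is joined to S1, where the chain ends. N5 carries a formal positive charge and S1 a formal negative charge. The trifluoroacetyl group is joined to the chain through the benzene ring alone, and its own bonds are the same on both sides of the arrow. On the alkyne, C2 carries the chlorine, C8 carries the hydrogen, and C8-C2 is triple as drawn.

The reaction as drawn is `O=C(c1cccc([C:7]#[N+:5][S-:1])c1)C(F)(F)F.Cl[C:2]#[CH:8]>>O=C(c1cccc(-[c:7]2[n:5][s:1][c:2](Cl)[cH:8]2)c1)C(F)(F)F`.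

Read across the arrow, the two ends of the chain each take up one end of the alkyne. C7-C8 forms, and S1-C2 forms as the second new bond. Two bonds form and none breaks, so every atom of both reactants stays in the product. The product has a five-membered ring of three carbons, one nitrogen and one sulfur. Its atoms run in the order C7, N5, S1, C2, C8, which places the chlorine-bearing carbon next to sulfur and the hydrogen-bearing carbon next to the carbon with the aryl group. Both formal charges of the chain are gone in the product as drawn.

Energies are electronic, at B3LYP-D3(BJ)/def2-SVP; the barrier is counted from the complex of the two partners; each number in a solvent rests on single points at the gas-phase geometries and is set against the gas phase; 0.5 kcal/mol or less counts as about the same.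

For this ring closure the calculation finds a barrier of 13.9 kcal/mol in the gas phase.

The conductor-like model raises the barrier by 1.2 kcal/mol in acetonitrile and raises it by 0.6 kcal/mol in toluene.

The trifluoroacetyl group stands outside the atoms that react.

SMD raises the barrier by 0.8 kcal/mol in acetonitrile and raises it by 0.5 kcal/mol in toluene: the second counts as about the same as in the gas phase.

C2 keeps its chlorine and C8 its hydrogen from reactant to product.

Which of the two continuum models is used, the conductor-like one or SMD, moves the barrier by no more than 0.5 kcal/mol for either solvent.

The charges are IAO charges.

The labelled atoms are S1, N5 and C7 of the chain and C2 and C8 of the alkyne, and at them C7-C8 and S1-C2 form while C7-N5 and C8-C2 fall in bond order.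

The labelled atoms bear about as much charge, whatever its sign, at the transition state as at the reactant end of the path.

Take 100 steps computed alike whose labelled atoms bear about as much charge, signs aside, at the transition state: acetonitrile in the conductor-like model lowers the barrier in 46 of them, leaves it about the same in 36 and raises it in 18; this step is among the 18 with the higher barrier; in SMD acetonitrile raises this step's barrier.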